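`C[Si](C)(C)C/[C:4](=[N:7]\C)[C:9](C)=[N+:8]=[N-:2]`

Let's start with what you can read off the structures as drawn. C4 carries a trimethylsilylmethyl group and is double-bonded to N7, and N7 carries a methyl group. C9 is joined to C4 and carries a second methyl group and the diazo unit, with N8 in the middle and N2 at the end. Here is the step: `C[Si](C)(C)C/[C:4](=[N:7]\C)[C:9](C)=[N+:8]=[N-:2]>>C[Si](C)(C)C[c:4]1[n:7](C)[n:2][n:8][c:9]1C`.

As drawn, from left to right, this step is a ring closure of an alpha-diazoimine to a 1,2,3-triazole.

What has to change? Look at N7 and N2: they are apart on the left and bonded on the right. The N7-N2 bond forms. N7-C4 drops to a single bond, and C4-C9 gains double-bond character. The product holds a five-membered ring with three nitrogens in a row.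

What would you predict from the structures alone? The forecaster pictured the lone pair of N7 attacking N2 as the diazo unit bent out of line. The forecaster mistakenly expected the methyl group on N7 to swing past the ring-forming side, though as drawn the methyl already points away from that side, and it reasoned that such a swing should keep the barrier from being very low. It reasoned that bending the diazo unit and aligning the lone pair should set the height of the climb. The forecaster argued that turning a reactive diazo group and an imine into a triazole should be strongly downhill.

How high is the climb in the calculation? One convention comes before any number: energies are given in electronic energy at ωB97M-V/def2-TZVP//B3LYP-D3(BJ)/def2-SVP in the gas phase, unless something else is named, and a barrier is counted from the reactant at its lowest located minimum. The calculation finds a 9.0 kcal/mol barrier in electronic energy above the reactant at its lowest located minimum at ωB97M-V/def2-TZVP//B3LYP-D3(BJ)/def2-SVP in the gas phase for this closure. The blind forecast of 20.0 kcal/mol for the barrier in electronic energy above the reactant at its lowest located minimum at ωB97M-V/def2-TZVP//B3LYP-D3(BJ)/def2-SVP in the gas phase came out 11.0 kcal/mol too high.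

Does that number depend on the level? You can hold the geometries fixed and swap the level: on the geometries optimised at B3LYP-D3(BJ)/def2-SVP, the saddle point's and those of the minima on both sides, the barrier in electronic energy above the reactant at its lowest located minimum in the gas phase comes to 8.6 kcal/mol at B3LYP-D3(BJ)/def2-SVP, 9.1 kcal/mol at B3LYP-D3(BJ)/def2-TZVP, 10.6 kcal/mol at M06-2X/6-31G(d), 8.6 kcal/mol at ωB97X-D/def2-SVP and 9.0 kcal/mol at ωB97M-V/def2-TZVP. How far does each one move from the geometry's own level? For the first pairing, in electronic energy in the gas phase, the change from B3LYP-D3(BJ)/def2-SVP to B3LYP-D3(BJ)/def2-TZVP//B3LYP-D3(BJ)/def2-SVP moves the barrier, counted from the reactant at its lowest located minimum, by 0.6 kcal/mol, which counts as about the same. For the second pairing, in electronic energy in the gas phase, the change from B3LYP-D3(BJ)/def2-SVP to ωB97X-D/def2-SVP//B3LYP-D3(BJ)/def2-SVP moves the barrier, counted from the reactant at its lowest located minimum, by 0.1 kcal/mol, which counts as about the same. For the third pairing, in electronic energy in the gas phase, the change from B3LYP-D3(BJ)/def2-SVP to M06-2X/6-31G(d)//B3LYP-D3(BJ)/def2-SVP raises the barrier, counted from the reactant at its lowest located minimum, by 2.1 kcal/mol.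

Where does the step lead? The closure has a -28.1 kcal/mol reaction energy in electronic energy between the minima at the two ends of the path at B3LYP-D3(BJ)/def2-SVP in the gas phase. The path has a -31.8 kcal/mol reaction energy in electronic energy between the minima at the two ends of the path at ωB97M-V/def2-TZVP//B3LYP-D3(BJ)/def2-SVP in the gas phase. The step has a -29.9 kcal/mol reaction energy in electronic energy between the separate, relaxed molecules of the two sides at ωB97M-V/def2-TZVP//B3LYP-D3(BJ)/def2-SVP in the gas phase. The blind forecast of -30.0 kcal/mol for the reaction energy in electronic energy between the separate, relaxed molecules of the two sides at ωB97M-V/def2-TZVP//B3LYP-D3(BJ)/def2-SVP in the gas phase came out 0.1 kcal/mol too low, which counts as a hit.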